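`Cl[C:7]#[N+:2][O-:4].CCO[C:6]1=[CH:9]C(=O)CCC1`

Let us take this one slowly, class, and start with the bonds. C7-C6 forms and O4-C9 forms. Those are the two new bonds, and nothing is marked as breaking. Look at the partners. One is `Cl[C:7]#[N+:2][O-:4]`, a chain of three reacting atoms, C7, N2 and O4, with a chlorine on C7, a positive formal charge on N2 and a negative one on O4. The other is `CCO[C:6]1=[CH:9]C(=O)CCC1`, a six-membered carbon ring that holds a ketone and a carbon-carbon double bond, C6-C9; the ethoxy group stands on C6, and C9 is the neighbour of the carbonyl carbon. The whole change is `Cl[C:7]#[N+:2][O-:4].CCO[C:6]1=[CH:9]C(=O)CCC1>>CCO[C@@:6]12CCCC(=O)[C@@H:9]1[O:4][N:2]=[C:7]2Cl`.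

What else do the drawings tell you? C7-N2 drops to a double bond, and C6-C9 drops to a single bond. In the product `CCO[C@@:6]12CCCC(=O)[C@@H:9]1[O:4][N:2]=[C:7]2Cl` a new five-membered ring is fused onto the six-membered one, so C6 now carries the ethoxy group and C7, while C9 carries its hydrogen and O4. How many atoms take part at the saddle point? The reacting atoms form a ring of five there: C7, N2, O4, C9 and C6.

Now the open questions. Where on the path does the transition state lie? How high is it? Do the two new bonds change in one go or in separate stages? And where do C7-C6 and O4-C9 stand near each end of the path?

Two conventions before we walk: bond orders are Wiberg bond orders in the IAO basis. Also, energies are given in electronic energy at B3LYP-D3(BJ)/def2-SVP in the gas phase, unless something else is named, and a barrier is counted from the complex of the two partners.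

Start at the reactant end and look at the two gaps that have to close, carbon to carbon and oxygen to carbon. In the calculation, 4% into the stretch of the path in which the bonds change, the electronic energy at B3LYP-D3(BJ)/def2-SVP in the gas phase stands at 10.2 kcal/mol above the complex of the two partners; C7-C6 is 2.49 Å long (bond order 0.07), O4-C9 is 2.57 Å long (0.05).

Where is the top? The path places it plainly: the transition state lies at 33% of the stretch of the path in which the bonds change. Is that a verdict you can put into a word? Yes: judged by how far the bond changes have come, the transition state is early. How high is it? The computed saddle point stands for a barrier of 16.0 kcal/mol in electronic energy above the complex of the two partners at B3LYP-D3(BJ)/def2-SVP in the gas phase. A second treatment on the same geometry yields a barrier of 20.0 kcal/mol in electronic energy above the complex of the two partners at ωB97M-V/def2-TZVP//B3LYP-D3(BJ)/def2-SVP in the gas phase.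

Next, the shape of the change. Is there a pause anywhere between the two closures? Here along the path the bonds change in one stage. You can also mark each new bond by its midpoint. For the carbon-carbon bond, C7-C6 reaches half of its change at 44% of the stretch of the path in which the bonds change. For the oxygen-carbon bond, O4-C9 reaches half of its change at 56% of that stretch.

Finally, go to the product end and look again at the same two distances, now inside the new ring, and at where the energy stands. There, 96% into the stretch of the path in which the bonds change, the electronic energy at B3LYP-D3(BJ)/def2-SVP in the gas phase stands at 19.2 kcal/mol below the complex of the two partners; C7-C6 is 1.57 Å long (bond order 0.91), O4-C9 is 1.67 Å long (0.81).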